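Three species stand on each side of the drawing: `c12cc(-c3c4sccc4[nH]n3)[nH]c2cc(cc1)C([OH:1])(CC)CC.[n+:8]1(cn(cc1)C)[C:5](=O)C.C(C([O-:7])=O)(C)C>>C(CC)([O:1][C:5](=O)C)(CC)c1cc2c(cc(-c3n[nH]c4ccsc43)[nH]2)cc1.CC(C([OH:7])=O)C.n1(C)c[n:8]cc1`. On the left, O1 carries H1 in the substrate, on a carbon that also bears two ethyl groups and an aryl ring. In the acetyl methylimidazolium, the carbonyl carbon C5 is bonded to the ring nitrogen N8, which bears the positive charge as drawn. O7 is the negatively charged oxygen of the isobutyrate. On the right, O1 is bonded to C5, O7 carries the former H1, and N8 is a neutral ring nitrogen. O1-C5 and H1-O7 form, while C5-N8 and O1-H1 break.

The change drawn is an acyl transfer from an acyl imidazolium ion to an alcohol, with a carboxylate taking the proton.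

How high should the barrier be? The forecaster saw the structures, the changing bonds, the method and what was asked, and no number. The forecaster expected a tight ion pair in the gas phase, with the carboxylate held to the cationic ring by Coulomb attraction. It reasoned that this stabilisation should add to the barrier. The two ethyl groups and the aryl ring should add some cost at the approach to C5. The forecaster thought the small acetyl group and the excellent cationic leaving group would offset this cost. From these points the forecaster inferred its figure for the barrier.

How should the two new bonds look at the saddle point? An alcohol should be a poor nucleophile until it has lost much of its proton. The forecaster expected H1 to be shared between O1 and O7 and advanced toward O7. It reasoned that the strongly activated acyl donor should leave O1-C5 long.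

Now the calculation. The source of energies and geometries is OrbMol v2 (a neural network potential). The potential approximates ωB97M-V/def2-TZVPD. Each electronic energy includes a correction from a small network trained on similar steps at the potential's target DFT level. The zero is the starting minimum, in gas-phase electronic energy; at the reactant end the molecules form a single complex.

What is the barrier? The computation shows an activation barrier of 14.6 kcal/mol. The blind forecast of 14.0 kcal/mol for the barrier lay 0.6 kcal/mol too low. The barrier starts from a single conformer and arrangement of the partners, and a lower one may exist.

What does the step as a whole release? Its energy balance is an energy of reaction of -24.9 kcal/mol from start to end of the path, with the products still together as one complex.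

What of the bonds that break? The reactants show C5-N8 at 1.46 Å at the path's reactant end and an O1-H1 distance of 0.99 Å in the path's first minimum. The optimised saddle point has a C5-N8 separation of 1.54 Å in the transition state and an O1-H1 distance of 1.31 Å at the saddle. GFN2-xTB yielded the bond orders, of Wiberg's kind. The same structure holds C5-N8 with a bond order of 0.79 at the saddle point and O1-H1 with a bond order of 0.29.

What of the bonds that form? The saddle point carries O1-C5 with a bond order of 0.40 and H1-O7 with a bond order of 0.53.

How long are these two bonds? The products show an O1-C5 length of 1.34 Å at the path's end and an H1-O7 distance of 1.02 Å in the path's last minimum. For the new carbon-oxygen bond, the computed structure has O1-C5 of length 1.89 Å in the transition structure. The guess of 1.80 Å for O1-C5 proved 0.09 Å too short.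

The last question concerns H1 and its new partner, and here the saddle point shows an H1-O7 distance of 1.12 Å in the transition state. The forecast of 1.18 Å for H1-O7 turned out 0.06 Å too long. Zero-point energy is not part of the electronic energies, and a hydrogen moves in this step. The drawing leaves out a hydrogen bond from the former H1 to N8, present at the end. The drawing leaves out a hydrogen bond from a hydrogen on nitrogen that stays on its atom to an oxygen (two bonds from O7), present at the start and at the end. At the end of this path the imidazole has left the carbon; a shallow tetrahedral adduct on the way is not ruled out at the reference level.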